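`C/[N+:8]([CH2-:6])=[CH:3]\C#N.C[C:2](C#N)=[CH2:9]>>C[N:8]1[CH2:6][C@:2](C)(C#N)[CH2:9][C@H:3]1C#N`

`C/[N+:8]([CH2-:6])=[CH:3]\C#N.C[C:2](C=O)=[CH2:9]>>C[N:8]1[CH2:6][C@:2](C)(C=O)[CH2:9][C@H:3]1C#N`

The pair shown is made of two reactions of a single class: each time, from left to right as drawn, a 1,3-dipolar cycloaddition of an azomethine ylide to an alkene.

The cyano member and the formyl member have one left-hand molecule in common, the azomethine ylide `[CH2-:6]/[N+:8](C)=[CH:3]/C#N`. In it, N8 carries a methyl group and the formal positive charge; it is bonded to C6, a methylene carbon with a formal negative charge, and by a double bond to C3, which bears a cyano group and one hydrogen. The other left-hand molecule in each reaction is an alkene, with a terminal methylene carbon C9 doubly bonded to C2 and a methyl group on C2. The right-hand side of each reaction is a single molecule, a saturated five-membered ring of N8, C6, C2, C9 and C3. Two bonds form, C3-C9 and C6-C2. C9-C2 drops to a single bond, C3-N8 drops to a single bond, and the formal charges on N8 and C6 are gone. The one group changed is the second substituent on C2: a cyano group in the cyano member, `[CH2:9]=[C:2](C)C#N`, and a formyl group in the formyl member, `[CH2:9]=[C:2](C)C=O`. On the left-hand side it sits on C2, an alkene carbon and an atom whose bonds change. On the right-hand side it sits on that same atom, now a ring carbon bonded to C6 and C9.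

Gas phase and electronic energy are common to the four reaction energies; reactants and products keep the structures optimised at B3LYP-D3(BJ)/def2-SVP, at whichever level their energy is computed; a reaction energy is, for both members, the difference between the separate, relaxed molecules of the two sides, left-hand side subtracted from right-hand side; lower means more negative or less positive, and a lower member is named only where the two differ by more than 1.0 kcal/mol.

The cyano member's reaction energy at B3LYP/def2-SVP amounts to -45.7 kcal/mol, the formyl member's to -43.8 kcal/mol; the two differ by 1.9 kcal/mol, with the cyano member the lower.

Taken at B3LYP-D3(BJ)/def2-SVP, the reaction energy is -54.0 kcal/mol in the cyano member's case and -52.2 kcal/mol in the formyl member's: the cyano member is lower in reaction energy by 1.8 kcal/mol.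

On paper, the formyl member's reaction forwards and the cyano member's backwards add up to an exchange, whose energy is the formyl member's reaction energy less the cyano member's.

Between B3LYP/def2-SVP and B3LYP-D3(BJ)/def2-SVP the shifts in reaction energy are -8.3 kcal/mol for the cyano member, -8.4 kcal/mol for the formyl member; the difference reads +1.9 kcal/mol at B3LYP/def2-SVP and +1.8 kcal/mol at B3LYP-D3(BJ)/def2-SVP and so changes by 0.1 kcal/mol.

For 603 counted pairs from 487 reactions of the class, the median sizes are 7.7 kcal/mol for the shift of a reaction energy and 0.8 kcal/mol for the change of a difference; in eight pairs out of ten the change stays at 1.4 kcal/mol or less; a lower member is named at B3LYP/def2-SVP in 487 pairs; at B3LYP-D3(BJ)/def2-SVP that member stays lower in 442, gives way in 2, and the call is too close in 43; the pairs counted for the class include this pair.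

Looking ahead to the next pair of this class, estimate the difference at B3LYP-D3(BJ)/def2-SVP by the one at B3LYP/def2-SVP; eight times out of ten the two lie within 1.4 kcal/mol; the lower member stays the lower in 442 of 487 pairs that can be ranked; for a single reaction energy the median shift is 7.7 kcal/mol: at least twice a difference's 0.8 kcal/mol; what is measured is the change of level, not the error of either level.

For this pair the rule is off by 0.1 kcal/mol, a miss within the 1.4 kcal/mol that covers eight pairs in ten; and the cyano member keeps the lower reaction energy from B3LYP/def2-SVP to B3LYP-D3(BJ)/def2-SVP.

How often such an estimate holds was counted on some computed cases of the class; for further cases it may hold less often.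

B3LYP-D3(BJ)/def2-SVP puts the reaction energies too high: on the same geometries ωB97M-V/def2-TZVP gives -63.0 kcal/mol for the cyano member and -60.8 kcal/mol for the formyl member.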